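`[H]/N=[CH:7]\[N:4](C)[C:1](=O)[NH:9]O`

A methyl group sits on N4, a carbonyl oxygen on C1, a hydroxy group and a hydrogen on N9, and a doubly bonded imine nitrogen and a hydrogen on C7, in the step drawn as `[H]/N=[CH:7]\[N:4](C)[C:1](=O)[NH:9]O>>C[N:4]=[C:1]=O.[H]/N=[CH:7]\[NH:9]O`. A carbon-nitrogen bond forms, two carbon-nitrogen bonds break and a carbon-nitrogen single bond becomes a double bond: this step and the other members of its class, steps that start from one molecule, taken from a public data set and computed anew, share this pattern of bonds. Of a structure only the changing bonds, and which of them have an atom in common, decide on membership; 10 non-hydrogen atoms is the largest member's size.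

How are the reacting atoms linked in the one starting molecule? They form an open chain: C7 is bonded to N4, N4 to C1, and C1 to N9. N4 thus stands between the imine carbon and the carbonyl carbon, and the two chain ends, C7 and N9, share no bond as drawn.

Which bonds change? N9-C7 forms, joining the end nitrogen to the imine carbon. N4-C7 breaks, and N9-C1 breaks. N4-C1 rises to a double bond. At the saddle point the reacting atoms form a ring of four atoms.

What comes apart? Two molecules leave the step. In methyl isocyanate, `C[N:4]=[C:1]=O`, the new feature is the double bond N4-C1, and C1 now bears two double bonds. In `[H]/N=[CH:7]\[NH:9]O`, the new bond is N9-C7: C7 now bears N9 in place of N4.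

On geometries from B3LYP-D3(BJ)/def2-SVP throughout: electronic energies in the gas phase, with barriers from the minimum at the reactant end of the path.

From B3LYP-D3(BJ)/def2-SVP to ωB97M-V/def2-TZVP this step's barrier goes from 53.8 kcal/mol to 55.1 kcal/mol: by +1.3 kcal/mol. Over 162 steps of the class, computed alike, that change has a median of +0.1 kcal/mol; its middle eight tenths run from -2.4 kcal/mol to +4.5 kcal/mol: this step lies inside that span. A small median move, +0.1 kcal/mol: the allowance is what to mind; what carries over to a next step computed alike is the barrier at B3LYP-D3(BJ)/def2-SVP plus the class's median, with an allowance of 4.4 kcal/mol, as an estimate of the barrier at ωB97M-V/def2-TZVP: eight of ten or more of the counted steps lay inside. Left as it stands, this step's 53.8 kcal/mol at B3LYP-D3(BJ)/def2-SVP lies 1.3 kcal/mol from its barrier at ωB97M-V/def2-TZVP; the class's median added gives a sum of 53.9 kcal/mol, 1.2 kcal/mol away: within the allowance. This step is one of the 162 steps counted.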